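`CC[O:8][C@:7]1(CC2CCCC2)[N:9]=[N:6]1`

Start with the drawing. The reactant holds a three-membered ring of one carbon and two nitrogens, and the two nitrogens share a double bond. The ring carbon is C7. Besides its ring neighbours N6 and N9, it carries the ethoxy group through O8 and a cyclopentylmethyl group, attached through its methylene carbon. The step as drawn is `CC[O:8][C@:7]1(CC2CCCC2)[N:9]=[N:6]1>>CC[O:8][C:7]CC1CCCC1.[N:9]#[N:6]`. As drawn, from left to right, this step is a loss of dinitrogen from a diazirine to a carbene.

Reading the two ends against each other, two bonds must break, C7-N9 and C7-N6. N6 and N9 leave as dinitrogen, drawn with a triple bond between them. C7 ends up with just two neighbours, O8 and the methylene carbon of the side chain.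

What is open for me here: how high is the saddle point above the reactant, and what happens to that number when I change the kind of energy or the level? Also, where does the step end up relative to its start?

Energies are given in electronic energy at ωB97M-V/def2-TZVP//B3LYP-D3(BJ)/def2-SVP in the gas phase and a barrier is counted from the reactant at its lowest located minimum, unless something else is named. Starting from the bare electronic energy, the step has a barrier of 29.0 kcal/mol at ωB97M-V/def2-TZVP//B3LYP-D3(BJ)/def2-SVP in the gas phase, in electronic energy, above the reactant at its lowest located minimum.

Now through the kinds of energy, one at a time. Zero-point energy is the vibrational energy a molecule keeps even in its lowest vibrational state. With that term included, the step has a barrier of 27.1 kcal/mol at ωB97M-V/def2-TZVP//B3LYP-D3(BJ)/def2-SVP in the gas phase, in electronic energy with zero-point energy, above the reactant at its lowest located minimum. Enthalpy is next, with a barrier of 27.2 kcal/mol at ωB97M-V/def2-TZVP//B3LYP-D3(BJ)/def2-SVP in the gas phase, in enthalpy, above the reactant at its lowest located minimum. Free energy with harmonic modes shows a barrier of 27.6 kcal/mol at ωB97M-V/def2-TZVP//B3LYP-D3(BJ)/def2-SVP in the gas phase, in free energy (harmonic, 1 atm), above the reactant at its lowest located minimum. The treatment after Grimme gives a barrier of 27.1 kcal/mol at ωB97M-V/def2-TZVP//B3LYP-D3(BJ)/def2-SVP in the gas phase, in free energy (low modes after Grimme, 1 atm), above the reactant at its lowest located minimum. Changing the standard state, back with harmonic modes, gives a barrier of 27.6 kcal/mol at ωB97M-V/def2-TZVP//B3LYP-D3(BJ)/def2-SVP in the gas phase, in free energy (harmonic, 1 M), above the reactant at its lowest located minimum. The same change with Grimme's treatment gives a barrier of 27.1 kcal/mol at ωB97M-V/def2-TZVP//B3LYP-D3(BJ)/def2-SVP in the gas phase, in free energy (low modes after Grimme, 1 M), above the reactant at its lowest located minimum.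

Next question: what do other functionals and basis sets make of the same structures? With the saddle point and the minima on both sides kept as optimised at B3LYP-D3(BJ)/def2-SVP, the barrier in electronic energy above the reactant at its lowest located minimum in the gas phase comes to 27.1 kcal/mol at B3LYP-D3(BJ)/def2-SVP, 33.1 kcal/mol at PBE0-D3(BJ)/def2-SVP, 29.4 kcal/mol at PBE0-D3(BJ)/def2-TZVP, 30.4 kcal/mol at ωB97X-D/6-311+G(d,p) and 29.0 kcal/mol at ωB97M-V/def2-TZVP.

Note to self: the shifts are counted against the method the geometry comes from. For the first comparison, going from B3LYP-D3(BJ)/def2-SVP to PBE0-D3(BJ)/def2-SVP//B3LYP-D3(BJ)/def2-SVP, in electronic energy in the gas phase, raises the barrier, counted from the reactant at its lowest located minimum, by 6.0 kcal/mol. For the second, going from B3LYP-D3(BJ)/def2-SVP to PBE0-D3(BJ)/def2-TZVP//B3LYP-D3(BJ)/def2-SVP, in electronic energy in the gas phase, raises the barrier, counted from the reactant at its lowest located minimum, by 2.3 kcal/mol. For the third, going from B3LYP-D3(BJ)/def2-SVP to ωB97X-D/6-311+G(d,p)//B3LYP-D3(BJ)/def2-SVP, in electronic energy in the gas phase, raises the barrier, counted from the reactant at its lowest located minimum, by 3.3 kcal/mol.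

Last, the far end of the path, with the carbene and dinitrogen. The step has a 2.0 kcal/mol reaction energy at B3LYP-D3(BJ)/def2-SVP in the gas phase, in electronic energy, between the minima at the two ends of the path. It also has a -3.7 kcal/mol reaction energy at ωB97M-V/def2-TZVP//B3LYP-D3(BJ)/def2-SVP in the gas phase, in electronic energy, between the minima at the two ends of the path.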